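When this molecule sheds nitrous acid, which goes first: the bond from the ring carbon to the nitro nitrogen, or the bond from the neighbouring carbon to its hydrogen? The step as drawn is `N#Cc1ccc([C:7]2([N+:6](=[O:3])[O-:1])CC[CH2:5]2)cc1>>N#Cc1ccc([C:7]2=[CH:5]CC2)cc1.[N:6](=[O:3])[OH:1]`. The step drawn here, read from left to right, is a five-centre loss of nitrous acid from a nitroalkane.

The reactant holds a four-membered carbon ring. C7 in that ring carries the nitro group through N6, and also a benzene ring with a cyano group para to it. C5, its ring neighbour, bears H5. From the drawing, H5-O1 forms, H5-C5 breaks, C7-N6 breaks, and C5-C7 rises to a double bond. What has to be known? How far each bond has travelled at the saddle point, and which atoms carry the motion there.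

Begin with distances. The reactant has C7-N6 measuring 1.55 Å at the reactant end of the path and H5-C5 measuring 1.10 Å. The calculation then finds 1.29 Å for H5-O1 and 1.33 Å for H5-C5 and 2.37 Å for C7-N6 at the transition state. What common scale puts three different bonds side by side? Charges are IAO charges and bond orders are Wiberg bond orders in the IAO basis, at B3LYP-D3(BJ)/def2-SVP. On that scale, C7-N6 has covered 81% of the way to its product bond order at the transition state. Turning to the hydrogen, H5-C5 has covered 54% of the way to its product bond order, and H5-O1 has covered 49% of the way to its product bond order. Do these two bonds at hydrogen move as a pair? Along the path H5-C5 and H5-O1 change together. And the sequence along the path? Along the path H5-C5 lags behind C7-N6, and along the path H5-O1 lags behind C7-N6.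

What happens to the charge on N6? It stands at 0.55 e on N6 at the reactant end of the path and at 0.26 e on N6 at the transition state.

Which bonds carry the motion at the saddle point itself? The structure has a single imaginary frequency of 1315i cm-1. Here H5-O1 makes up 51% of the stretching of the three forming and breaking bonds in the imaginary mode, H5-C5 makes up 49% of the stretching of the three forming and breaking bonds in the imaginary mode, and C7-N6 makes up 0% of the stretching of the three forming and breaking bonds in the imaginary mode.

Where between the two ends does this point lie? The saddle point is late: on average the three forming and breaking bonds stand at 61% of their change in bond order at the transition state. Is there an intermediate on the way? The path runs in one stage, with a synchronicity of 0.84 at the transition state.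

Only now the cost. What follows is electronic energy at M06-2X/def2-TZVP on geometries from B3LYP-D3(BJ)/def2-SVP in the gas phase, with each barrier counted from the minimum at the reactant end of the path, wherever nothing else is named. How high is the climb? The step needs a barrier of 48.3 kcal/mol above the minimum at the reactant end of the path, in electronic energy at M06-2X/def2-TZVP//B3LYP-D3(BJ)/def2-SVP in the gas phase. And where does it end? It finishes with a reaction energy of 15.3 kcal/mol between the minima at the two ends of the path, in electronic energy at M06-2X/def2-TZVP//B3LYP-D3(BJ)/def2-SVP in the gas phase.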